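In the drawing `C[C:4](C)(/[CH:9]=[CH:3]/c1cccc(F)c1)[O:2][C:5]#[N:8]>>C[C:4](C)=[CH:9][C@H:3](c1cccc(F)c1)[N:8]=[C:5]=[O:2]`, the forecaster's first thought went to C4. The forecaster reasoned that the two methyl groups on C4 would make the carbon-oxygen bond there tertiary and weak.

As drawn, from left to right, this step is a [3,3]-sigmatropic rearrangement of an allylic cyanate or thiocyanate to an isocyanate or isothiocyanate.

Reading the left side along the chain, C4 holds O2, O2 holds C5, and C5 is triple-bonded to N8. C4 is also joined to C9, and C9 is double-bonded to C3, which carries the fluorophenyl ring. On the right side N8 is bonded to C3, and the carbon-carbon double bond now lies between C4 and C9. So N8-C3 forms and O2-C4 breaks, C9-C3 drops to a single bond, and C4-C9 rises to a double bond. C5-O2 rises to a double bond as well, and N8-C5 drops from a triple to a double bond. The reacting atoms form a ring of six atoms at the transition state: C4, O2, C5, N8, C3 and C9.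

The forecaster expected a developing partial positive charge at C4 to be well supported in a loosened transition state. It reasoned that the aryl ring at the benzylic C3 should delocalize the character developing there. The forecaster concluded that this tertiary and benzylic pairing should make the step unusually easy. The forecaster argued that substituents favouring charge separation would call for a loose transition state. It expected the carbon-oxygen bond to be well stretched and the nitrogen-carbon bond to be still long. The forecaster judged that the two partial bonds would be comparably developed and that the transition state would be central.

The optimised saddle point has a single imaginary frequency of 157i cm-1. Take the breaking bond: the structures give an O2-C4 distance of 1.51 Å at the reactant end of the path and an O2-C4 distance of 2.19 Å at the transition state. The forecast of 2.10 Å for O2-C4 turned out 0.09 Å too short, which counts as a hit. The forming bond runs the other way, with an N8-C3 distance of 2.59 Å and an N8-C3 distance of 1.45 Å at the product end of the path. The blind forecast of 2.25 Å for N8-C3 at the transition state turned out 0.34 Å too short.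

Charges are IAO charges and bond orders are Wiberg bond orders in the IAO basis, at B3LYP-D3(BJ)/def2-SVP. How far has each bond come at the saddle point? The two bonds being made and broken stand at an N8-C3 bond order of 0.13 at the transition state and an O2-C4 bond order of 0.22. Elsewhere in the ring the structure has a C5-O2 bond order of 1.52 and a C4-C9 bond order of 1.37. The remaining pair comes to an N8-C5 bond order of 2.39 and a C9-C3 bond order of 1.51. O2-C4 has covered 72% of the way to its product bond order, while N8-C3 has covered 13% of the way to its product bond order. By this measure, the two partial bonds are less evenly developed than the forecaster expected. The two forming and breaking bonds have made 42% of their change in bond order on average, and the structure has a synchronicity of 0.31 at the transition state. The blind forecast that the transition state would be central holds: this is a central transition state. O2-C4 is further along than N8-C3 at the transition state. In the motion across the saddle point, O2-C4 makes up 64% of the stretching of the two forming and breaking bonds in the imaginary mode, and N8-C3 makes up 36% of the stretching of the two forming and breaking bonds in the imaginary mode.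

Turning to the two end atoms of the cyanate unit, the oxygen shows O2 with a charge of -0.31 e at the reactant end of the path and O2 with a charge of -0.44 e at the transition state. The nitrogen shows N8 with a charge of -0.33 e at the reactant end of the path and N8 with a charge of -0.45 e at the transition state.

Now the energy of the step. Unless the sentence names something else, read every energy as free energy (harmonic, 1 atm) at ωB97M-V/def2-TZVP on geometries from B3LYP-D3(BJ)/def2-SVP in the gas phase and every barrier as measured from the minimum at the reactant end of the path. The whole step comes to a reaction energy of -22.0 kcal/mol in free energy (harmonic, 1 atm) between the minima at the two ends of the path at ωB97M-V/def2-TZVP//B3LYP-D3(BJ)/def2-SVP in the gas phase. A surrounding continuum enters next. The barrier, counted from the reactant at its lowest located minimum, falls by 1.5 kcal/mol on the way from the gas phase into the SMD (solvation model based on density) continuum model of toluene, at B3LYP-D3(BJ)/def2-SVP, in electronic energy. The barrier, counted from the reactant at its lowest located minimum, falls by 3.1 kcal/mol on the way from the gas phase into the SMD (solvation model based on density) continuum model of acetonitrile, at B3LYP-D3(BJ)/def2-SVP, in electronic energy. For the height of the climb itself, keeping the structures of the saddle point and of the minima on both sides as B3LYP-D3(BJ)/def2-SVP gave them, the barrier in free energy (harmonic, 1 atm) above the minimum at the reactant end of the path in the gas phase is 8.6 kcal/mol at B3LYP-D3(BJ)/def2-SVP, 10.5 kcal/mol at PBE0-D3(BJ)/def2-TZVP, 13.2 kcal/mol at ωB97X-D/6-311+G(d,p), 15.9 kcal/mol at ωB97X-D/def2-SVP and 14.8 kcal/mol at ωB97M-V/def2-TZVP. The blind forecast of 21.0 kcal/mol for the barrier in free energy (harmonic, 1 atm) above the minimum at the reactant end of the path at ωB97M-V/def2-TZVP//B3LYP-D3(BJ)/def2-SVP in the gas phase turned out 6.2 kcal/mol too high.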